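`C/[CH:4]=[CH:1]/[CH2:3][O:2]/[CH:8]=[CH:9]\c1cccc(C#N)c1`

A methyl group sits on C4 and a benzene ring sits on C9 in the step drawn as `C/[CH:4]=[CH:1]/[CH2:3][O:2]/[CH:8]=[CH:9]\c1cccc(C#N)c1>>C[C@@H:4]([CH:1]=[CH2:3])[C@@H:9](c1cccc(C#N)c1)[CH:8]=[O:2]`. That ring carries a cyano group meta to its bond to C9. O2 links C3 to C8, and C1 stands between C3 and C4. The step drawn here, read from left to right, is a Claisen-type [3,3]-sigmatropic rearrangement of an allyl vinyl or allyl aryl ether, sulfide or amine. Reading the two sides of the drawing, C9-C4 forms and O2-C3 breaks. C8-O2 rises to a double bond and C3-C1 rises to a double bond. C9-C8 drops to a single bond and C1-C4 drops to a single bond. At the transition state the reacting atoms form a ring of six atoms in a boat shape, lying roughly as in the boat form of cyclohexane.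

The forecaster reasoned that a new bond between the substituted carbons C9 and C4 would slow the step. It expected the aryl ring to compensate in part through delocalisation at C9. The forecaster expected a boat to cost more energy than a chair. The forecaster reasoned that exchanging a carbon-oxygen single bond and a carbon-carbon pi bond for a carbon-carbon single bond and a carbonyl pi bond would release energy. It expected the lost aryl conjugation to reduce that gain.

Unless something else is named, barriers are counted from the reactant at its lowest located minimum and given in electronic energy, in the gas phase, at ωB97M-V/def2-TZVP//B3LYP-D3(BJ)/def2-SVP. For this saddle point the calculation finds a barrier of 34.7 kcal/mol above the reactant at its lowest located minimum, in electronic energy at ωB97M-V/def2-TZVP//B3LYP-D3(BJ)/def2-SVP in the gas phase. The blind forecast of 33.0 kcal/mol for the barrier in electronic energy above the reactant at its lowest located minimum at ωB97M-V/def2-TZVP//B3LYP-D3(BJ)/def2-SVP in the gas phase lies 1.7 kcal/mol under the calculated value and counts as a hit.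

The same saddle point can be quoted in other kinds of energy. Zero-point energy is the vibrational energy that a molecule keeps even in its lowest vibrational state. Including it gives a barrier of 33.0 kcal/mol above the reactant at its lowest located minimum, in electronic energy with zero-point energy at ωB97M-V/def2-TZVP//B3LYP-D3(BJ)/def2-SVP in the gas phase. The next kind of energy brings a barrier of 32.7 kcal/mol above the reactant at its lowest located minimum, in enthalpy at ωB97M-V/def2-TZVP//B3LYP-D3(BJ)/def2-SVP in the gas phase. Passing to free energy yields a barrier of 34.7 kcal/mol above the reactant at its lowest located minimum, in free energy (harmonic, 1 atm) at ωB97M-V/def2-TZVP//B3LYP-D3(BJ)/def2-SVP in the gas phase. A separate treatment of the low modes gives a barrier of 33.9 kcal/mol above the reactant at its lowest located minimum, in free energy (low modes after Grimme, 1 atm) at ωB97M-V/def2-TZVP//B3LYP-D3(BJ)/def2-SVP in the gas phase. A change of standard state leads to a barrier of 34.7 kcal/mol above the reactant at its lowest located minimum, in free energy (harmonic, 1 M) at ωB97M-V/def2-TZVP//B3LYP-D3(BJ)/def2-SVP in the gas phase, and with the low modes treated apart to a barrier of 33.9 kcal/mol above the reactant at its lowest located minimum, in free energy (low modes after Grimme, 1 M) at ωB97M-V/def2-TZVP//B3LYP-D3(BJ)/def2-SVP in the gas phase.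

The count can also start elsewhere, and the same saddle point then shows a barrier of 31.9 kcal/mol above the minimum at the reactant end of the path, in electronic energy at ωB97M-V/def2-TZVP//B3LYP-D3(BJ)/def2-SVP in the gas phase.

The step closes with a reaction energy that comes to -12.3 kcal/mol between the reactant and the product, each at its lowest located minimum, in electronic energy at ωB97M-V/def2-TZVP//B3LYP-D3(BJ)/def2-SVP in the gas phase. The blind forecast of -17.0 kcal/mol for the reaction energy in electronic energy between the reactant and the product, each at its lowest located minimum at ωB97M-V/def2-TZVP//B3LYP-D3(BJ)/def2-SVP in the gas phase lies 4.7 kcal/mol under the calculated value. The path shows a reaction energy that comes to -15.0 kcal/mol between the minima at the two ends of the path, in electronic energy at ωB97M-V/def2-TZVP//B3LYP-D3(BJ)/def2-SVP in the gas phase. The balance stands at a reaction energy that comes to -12.2 kcal/mol between the minima at the two ends of the path, in electronic energy at B3LYP-D3(BJ)/def2-SVP in the gas phase.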